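`Fc1ccccc1[C@H:8]1[CH:1]=[CH:4][S:5]1`

A hydrogen and an aryl ring sit on C8 of the reactant, and that ring carries a fluorine at the ortho position, on the carbon next to the one bonded to C8: `Fc1ccccc1[C@H:8]1[CH:1]=[CH:4][S:5]1>>Fc1ccccc1/[CH:8]=[CH:1]/[CH:4]=[S:5]`. As drawn, from left to right, this step is a four-electron ring opening of a 2H-thiete. The reactant `Fc1ccccc1[C@H:8]1[CH:1]=[CH:4][S:5]1` has a four-membered ring made of C8, C1, C4 and S5. C8 is the one saturated carbon of that ring and the one stereocentre of the molecule. C1 and C4 are joined by the ring's double bond and carry one hydrogen each, and S5 is joined to C4 and C8 by single bonds and carries no further group. S5-C8 breaks, which opens the ring; C4-C1 drops to a single bond, and C1-C8 and S5-C4 each rise to a double bond. New in the product `Fc1ccccc1/[CH:8]=[CH:1]/[CH:4]=[S:5]` is a terminal thiocarbonyl group, with S5 bonded to C4 alone, and C8 bears its hydrogen and the aryl ring, which stands trans to C4 across C1-C8. Geometries from B3LYP-D3(BJ)/def2-SVP; on them electronic energies in the gas phase, barriers from the reactant at its lowest located minimum. +0.5 kcal/mol: by so much this step's barrier moves from M06-2X/def2-TZVP, 21.7 kcal/mol, to ωB97M-V/def2-TZVP, 22.2 kcal/mol. In its class the 106 steps computed alike have a median move of 0.0 kcal/mol; the middle eight tenths reach from -0.2 kcal/mol to +0.6 kcal/mol: this step lies inside that span. A small median move, 0.0 kcal/mol: the allowance is what to mind; for a next step computed alike, put the ωB97M-V/def2-TZVP barrier at the M06-2X/def2-TZVP barrier plus the class's median, allowance 0.6 kcal/mol: eight of ten or more of the counted steps lay inside. Left as it stands, this step's 21.7 kcal/mol at M06-2X/def2-TZVP lies 0.5 kcal/mol from its barrier at ωB97M-V/def2-TZVP; the sum with the median, 21.7 kcal/mol, is 0.5 kcal/mol off, within the allowance. This step is one of the 106 steps counted.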